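Which bonds form and which break in this step? Here is the step: `c1ccc2c(c1)N[C@H](c1c[nH]c3ccccc13)C[C:3]2=[O:1].[IrH+:7]<-1<-2<-3<-4<-5(<-[cH]6[cH-]2[cH]5[cH]4[cH]63)[N:6](CC[NH2:4]1)S(=O)(C)=O>>c1ccc2c(c1)N[C@H](c1c[nH]c3ccccc13)C[C@@H:3]2[OH:1].[Ir+:7]<-1<-2<-3<-45(<-[cH]6[cH]1[cH]2[cH-]4[cH]36)[NH:4]CC[N:6]5S(=O)(C)=O`. As drawn, C3-H7 and O1-H4 form, and Ir7-H7 and N4-H4 break. The step is a transfer of two hydrogens, one from iridium and one from nitrogen, to a carbonyl group. Keep those two hydrogens in view: H7 is the hydride on Ir7, and H4 is the amine hydrogen on N4. The origin of the energies and geometries is the neural network potential OrbMol v2. Now read the drawing from the metal outward. An arrow in the drawing marks a ligand atom that lends electrons to the metal, and neighbouring carbons with arrows are held side-on as one unit. At the start Ir7 carries cyclopentadienyl and a mesylated ethylenediamine. The charges drawn on the metal and on its ring cancel, and the complex is neutral. The other partner is a ketone, with C3 bearing O1 in a ring fused to a benzene ring, and that ring also holds a ring nitrogen and an indolyl group. This is a single step of the cycle, from a complex taken as formed. The aromatic ring on C3 points away from the ring ligand of Ir7, and the opposite arrangement was not computed. The two drawn molecules form one complex at the start and at the end.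

The forecaster had the drawing, the kind of step, the method and a note on the starting form, but no number. The forecaster reasoned that the electron-rich ring ligand made the hydride H7 available, while the coordinated amine held H4 as a fairly acidic proton. It judged that the mesyl group on N6 made the hydride somewhat less hydridic yet helped the metal accept the amido lone pair afterwards. It expected plain cyclopentadienyl to make hydride delivery a little harder than a permethylated ring would, though crowding was low. It regarded the carbonyl at C3 as a poor acceptor, with the ring nitrogen pushing electrons through the arene into it, and reasoned that losing this conjugation raised both the barrier and the reaction energy. It judged the start to be probably a hydrogen-bonded complex, with O1 already held by H4, and expected a concerted, asynchronous outer-sphere step with the hydride leading and the proton following. It reasoned that losing the strong metal-hydride bond and the conjugation made the step mildly uphill, and that an uphill step implied a somewhat late saddle point with H7 well along its path.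

Now the calculation itself. OrbMol v2 imitates ωB97M-V/def2-TZVPD; a small network trained at this level on like steps corrected the electronic energies. Zero-point energy is missing from the electronic energies, and a hydrogen moves in this step. Gas-phase electronic energy is meant, counted from the starting minimum. The step passes through a saddle point 28.9 kcal/mol above the start. Only one starting conformer and arrangement of the partners was followed. The forecast of 12.0 kcal/mol for the barrier was 16.9 kcal/mol too low. The second minimum sits 13.5 kcal/mol above the first. On end minus start the forecaster offered 5.0 kcal/mol, which is 8.5 kcal/mol too low. The same profile holds 15.4 kcal/mol for the reverse step.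

How far has the hydride travelled? The hydride still bridges metal and carbon at the saddle point, nearer to carbon, while the proton is on the move. At the transition state C3-H7 is 1.27 Å, after the step 1.09 Å. The forecast of 1.50 Å for C3-H7 in the transition structure ended up 0.23 Å too long. And on the metal side? Ir7-H7 is 1.58 Å before the step and 1.78 Å at the transition state. On Ir7-H7 at the transition state the forecaster named 1.74 Å, which is 0.04 Å too short. What about the proton? N4-H4 is 1.02 Å before the step and 1.26 Å at the transition state. After the step O1-H4 stands at 0.96 Å. No length is given for O1-H4 at the saddle point, where the method is less certain. What happens to the carbonyl group itself? O1-C3 is 1.22 Å before the step, 1.32 Å at the transition state and 1.42 Å after the step. And the two nitrogens on the metal? Ir7-N4 measures 2.08 Å at the saddle, against 2.14 Å before the step and 1.91 Å after the step. Ir7-N6 goes from 2.12 Å through 2.06 Å at the saddle point to 2.05 Å. Finally, how do the two hydrogens travel between their partners? The angle Ir7-H7-C3 is 151° at the saddle point, and the angle N4-H4-O1 measures 165° in the transition structure.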